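The bonds that have to be made and unmade can be read off the labelled atoms of `c1coc([C:3](CCC/[CH:2]=[CH:5]/[CH:1]=[CH2:7])=[CH2:8])n1>>c1coc([C@@:3]23CCC[C@@H:2]2[CH:5]=[CH:1][CH2:7][CH2:8]3)n1`. As drawn, from left to right, this step is an intramolecular Diels-Alder reaction.

What is new in the product? C7-C8 forms, joining the two methylene ends of the reactant. C2-C3 forms as well, joining the tethered end of the diene to the substituted carbon of the alkene. Those are the two bonds that form, and none breaks.

What becomes of the double bonds? Outside the oxazole ring, the reactant has three carbon-carbon double bonds: one between C2 and C5, one between C1 and C7, and one between C3 and C8. C5-C2 drops to a single bond. C7-C1 drops to a single bond. C8-C3 drops to a single bond. C1-C5, a single bond in the reactant, rises to a double bond, and it is the one carbon-carbon double bond left in the product outside the oxazole ring.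

Which atoms belong to which reacting part? The diene is the open chain C2, C5, C1, C7, with the double bond between C2 and C5 drawn trans. The alkene is C3 and C8. Both parts belong to one molecule, and three methylene groups link C3 to C2.

What do the reacting atoms carry? C7 and C8 are methylene ends, with hydrogens alone beside their link to the rest of the molecule. C5 and C1 carry one hydrogen each. C2 carries one hydrogen and the chain of methylene groups. C3 carries no hydrogen: it bears that chain and the oxazole ring, which is joined through the carbon standing between its oxygen and its nitrogen. The oxazole ring itself keeps all its bonds in this step.

What rings does the product have? C3, C2, C5, C1, C7 and C8 make a six-membered ring. The three methylene groups with C2 and C3 make a five-membered ring, and the two rings share C2-C3. C3 is now a quaternary carbon that still bears the oxazole ring, C2 keeps its hydrogen, and both are stereocentres as drawn.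

How far have C7-C8 and C2-C3 come at the saddle point of this step?

How far a bond has come means the share that it has made of its change in Wiberg bond order between the path's two ends; energies are electronic, at B3LYP-D3(BJ)/def2-SVP, in the gas phase, counted from the minimum at the reactant end of the path. 18.0 kcal/mol up to the saddle point, -32.2 kcal/mol from end to end of the path. At the saddle point C7-C8 measures 2.07 Å (bond order 0.48) and C2-C3 measures 2.50 Å (bond order 0.23). There the two forming bonds have come 35% of their way on the mean; in its class, 166 steps computed alike, the median is 35% and eight of ten lie between 33% and 38%: this step lies inside that span. Cut in two at their median reaction energy, -36.3 kcal/mol, these steps part so: the more downhill half has its saddle points at a median of 34%, the other half at 37%: in this class the bonds have come less far at the saddle points of the more downhill steps; this step is of the less downhill half. Its class beside two others computed alike, in the order of their median reaction energies; each gives that median and the median of how far the bonds have come at the saddle points: this step's class, 166 steps: -36.3 kcal/mol, 35%; a transfer of two hydrogens from formic acid to a carbonyl group, drawn as one step, 66 steps: -17.7 kcal/mol, 42%; a loss of carbon dioxide from a 1,3,4-oxathiazol-2-one to a nitrile sulfide, 44 steps: +8.6 kcal/mol, 62%. On a next step of this step's class allow for 3 points to either side of the class's median: eight of ten or more of its steps lie within that; less far the more downhill that next step is.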